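What could the forecaster see, and what not? It saw the two drawn structures, the list of bonds that change, and the question. It saw no length, no bond order and no energy.

The reactant is `O=[C:6]1[O:8]C[C@@H:5]1[CH3:3]`, a lactone whose ring has four atoms. The methyl carbon C3 hangs on the ring carbon C5, and the ring oxygen O8 is bonded to the carbonyl carbon C6. The product is `O=[C:6]=[CH:5]C[O:8][CH3:3]`, an open chain in which C3 sits on O8 as a methyl ether and in which C5 and C6 belong to a ketene. Between the two drawings C3-O8 forms, C3-C5 breaks and O8-C6 breaks. The whole step reads `O=[C:6]1[O:8]C[C@@H:5]1[CH3:3]>>O=[C:6]=[CH:5]C[O:8][CH3:3]`.

What has to be known before a barrier can be guessed? The forecaster reasoned that the methyl transfer would be the demanding part. It reasoned that a methyl group has neither a lone pair nor a pi system with which it could bridge two centres. The carbon would have to sit between C5 and O8, partly bonded to both, and the forecaster judged that to be costly. It thought that the opening of the small ring and the forming ketene would help, but that these should compensate only in part. The barrier was therefore expected to stand well above ordinary thermal processes.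

And the look of the transition state? The forecaster argued that the methyl would have to be mostly detached from C5 before the oxygen could bind it. It reasoned further that the ketene framework would form only once the ring was largely open. On the lengths, the forecaster expected a forming C3-O8 bond that was still long and an O8-C6 bond already considerably stretched from its ester length. The transition state should then be late, in the forecaster's view.

The energies at B97-D3/def2-mSVP are electronic energies in the gas phase, each side as the set optimised it: the energies and the saddle point come from the data set of Grambow, Pattanaik and Green, which checked that the motion of the imaginary mode fits the bonds that change and reports no path followed down from the saddle point. Ours, at B3LYP-D3(BJ)/def2-SVP on the set's geometries, are the bond orders (Wiberg, IAO basis), the IAO charges and any energy named at that level.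

Which number answers the first question, the distance between the methyl carbon and the oxygen? The ether bond to compare with is C3-O8 at 1.42 Å in the product. The optimised saddle point has C3-O8 at 2.17 Å at the transition state. On this distance, the forecast of 2.05 Å for C3-O8 came out 0.12 Å too short, which counts as a hit.

What about the ester bond of the ring? The lactone shows O8-C6 at 1.39 Å in the reactant, and the saddle point shows O8-C6 at 1.87 Å at the transition state. The forecast of 1.95 Å for O8-C6 came out 0.08 Å too long, which counts as a hit.

The third bond had no guessed length, yet it has to be known too. In the calculation one finds C3-C5 at 1.53 Å in the reactant and then C3-C5 at 2.52 Å at the transition state. The reacting atoms C3, C5, C6 and O8 form a ring of four atoms there, and the structure carries a single imaginary frequency of 465i cm-1.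

Lengths alone do not say how far a bond has changed, so what do the bond orders say? The computed values include a bond order of 0.34 for C3-O8 at the transition state, a bond order of 0.28 for C3-C5 and a bond order of 0.43 for O8-C6. The ketene bond has a bond order of 1.32 for C5-C6. Turned into shares, C3-O8 has made 33% of its change in bond order, and C3-C5 has made 73% of its change in bond order. For the ester bond, O8-C6 has made 61% of its change in bond order. Set against the forming bond, C3-C5 is further along than C3-O8 at the transition state, and at the transition state, C3-O8 is less advanced than O8-C6. As one figure for all of them, the three forming and breaking bonds have made 56% of their change in bond order on average at the transition state. As to where that places the saddle point, the blind forecast that the transition state would be late does not hold: the transition state is central.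

Where does the charge sit? On the oxygen the calculation has -0.36 e on O8 in the reactant and -0.47 e on O8 at the transition state. The methyl carbon carries -0.38 e on C3 in the reactant and -0.25 e on C3 at the transition state.

Only now the energies. How do the two sides stand to one another? The step has a reaction energy that comes to 26.1 kcal/mol. For the way back there is a reverse barrier above the product that comes to 70.3 kcal/mol. How high is the forward climb? The saddle point stands at a barrier of 96.3 kcal/mol above the reactant. For this height, the blind forecast of 72.0 kcal/mol for the barrier came out 24.3 kcal/mol too low.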